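`CO[c:5]1o[cH:9][cH:8][cH:3]1.Clc1ccccc1[CH:4]=[O:1]`

What changes in this cycloaddition when the 2-chlorophenyl group on C4 gives way to a difluoromethyl group?

Start with what stays the same. Both reactions use the same diene, `CO[c:5]1o[cH:9][cH:8][cH:3]1`, and both partners carry a carbonyl group, with C4 double-bonded to O1. In the 2-chlorophenyl member that partner is `Clc1ccccc1[CH:4]=[O:1]`, and the whole step is drawn as `CO[c:5]1o[cH:9][cH:8][cH:3]1.Clc1ccccc1[CH:4]=[O:1]>>CO[C@:5]12O[C@H:9]([CH:8]=[CH:3]1)[C@H:4](c1ccccc1Cl)[O:1]2`. The difluoromethyl member is drawn as `CO[c:5]1o[cH:9][cH:8][cH:3]1.FC(F)[CH:4]=[O:1]>>CO[C@:5]12O[C@H:9]([CH:8]=[CH:3]1)[C@H:4](C(F)F)[O:1]2`. In each reaction two new bonds form, C9-C4 and C5-O1, and these bridge the five-membered ring of the diene across C9 and C5. C4-O1 drops to a single bond, C9-C8 and C3-C5 each drop to a single bond, and C8-C3 rises to a double bond.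

Only the group on C4 differs. C4 is itself an atom that gains a bond, and its neighbour O1 gains the other one. The change therefore stands directly on a reacting atom. That leaves three questions. How high is the barrier in each member? How far has each new bond come at the transition state? Where does each step end?

Take the barrier now. The setting, unless another is named: electronic energy, ωB97M-V/def2-TZVP//B3LYP-D3(BJ)/def2-SVP, the gas phase, with a barrier measured from the separated molecules. In the calculation, from the 2-chlorophenyl member to the difluoromethyl member the barrier in electronic energy above the separated molecules at ωB97M-V/def2-TZVP//B3LYP-D3(BJ)/def2-SVP in the gas phase goes down by 5.2 kcal/mol, from 12.2 kcal/mol to 7.0 kcal/mol.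

Now to the two transition states. For what comes next, charges are IAO charges and bond orders are Wiberg bond orders in the IAO basis, at B3LYP-D3(BJ)/def2-SVP. The group stands on C4. The bond to ask about next is C9-C4, and the charges on the reacting atoms belong beside it. Setting the two members side by side, the two members are about the same in the share of its change in bond order that C9-C4 has made, the charge on C9, the charge on C5, the charge on C4 and the charge on O1, all at the transition state.

The other new bond, C5-O1, starts from O1, the neighbour of the carbon that carries the group. How far has it come in each member? Here, the share of its change in bond order that C5-O1 has made at the transition state of the difluoromethyl member, 25%, is smaller than that at the transition state of the 2-chlorophenyl member, 31%.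

Which new bond has come further within each member? At the transition state of the 2-chlorophenyl member, C5-O1 is less advanced than C9-C4, and at the transition state of the difluoromethyl member, C5-O1 is less advanced than C9-C4. And where on the path does the saddle point stand? For this pair, the transition state is central in both members.

Then the products, `CO[C@@:5]12[CH:3]=[CH:8][C@@H:9](O1)[C@H:4](c1ccccc1Cl)[O:1]2` and `CO[C@@:5]12[CH:3]=[CH:8][C@@H:9](O1)[C@H:4](C(F)F)[O:1]2`, where C4, O1, C5 and C9 now belong to a new ring. Where does each step end? Comparing the two sides of each reaction, the reaction energy in electronic energy between the separate, relaxed molecules of the two sides at ωB97M-V/def2-TZVP//B3LYP-D3(BJ)/def2-SVP in the gas phase for the 2-chlorophenyl member, -6.5 kcal/mol, is higher than that for the difluoromethyl member, -12.2 kcal/mol.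

One more look at the two barriers: the barrier in electronic energy above the separated molecules at B3LYP-D3(BJ)/def2-SVP in the gas phase for the 2-chlorophenyl member, 10.9 kcal/mol, is higher than that for the difluoromethyl member, 4.1 kcal/mol.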